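In the sulfide `N#CCC[S:4]CCC#N`, sulfur S4 carries two identical arms, and two methylene groups separate S4 from the cyano group at the end of each arm. In the peracid `C[C:6](=[O:8])[O:5][OH:3]`, the terminal oxygen O3 holds H3 and is bound to O5. O5 sits on C6, which also bears the carbonyl oxygen O8 and a methyl group. The step as drawn is `N#CCC[S:4]CCC#N.C[C:6](=[O:8])[O:5][OH:3]>>N#CCC[S:4](CCC#N)=[O:3].C[C:6]([OH:8])=[O:5]`. Comparing the two sides, S4-O3 and H3-O8 form, while O3-H3 and O3-O5 break. On the acid side, O5-C6 rises to a double bond and C6-O8 drops to a single bond.

The step drawn here, read from left to right, is an oxidation of a sulfide or thiophene at sulfur by a peracid. The barrier is computed for the neutral sulfide and the neutral peracid in the gas phase, so it gives no rate, and this step alone does not show how a sulfide compares with its sulfoxide.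

The forecaster pictured one cyclic transition structure with no charged intermediate. The forecaster reasoned that the cyano groups would withdraw electron density from sulfur, and that this should lift the barrier above that of a plain dialkyl sulfide. The forecaster argued that the electrophilic peracid and the internal proton relay would still keep the barrier low. For the overall energy, a weak oxygen-oxygen bond would be traded for a very strong sulfur-oxygen bond, and the step should be strongly exothermic.

How high, then, is the saddle point between the two sides? Unless something else is named, barriers are counted from the separated molecules and given in electronic energy, in the gas phase, at ωB97M-V/def2-TZVP//B3LYP-D3(BJ)/def2-SVP. The calculation gives a 17.6 kcal/mol barrier in electronic energy above the separated molecules at ωB97M-V/def2-TZVP//B3LYP-D3(BJ)/def2-SVP in the gas phase. The blind forecast of 14.0 kcal/mol for the barrier in electronic energy above the separated molecules at ωB97M-V/def2-TZVP//B3LYP-D3(BJ)/def2-SVP in the gas phase proved 3.6 kcal/mol too low.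

That figure is the bottom rung of a ladder of energies for one and the same saddle point. The next rung is a 17.5 kcal/mol barrier in electronic energy with zero-point energy above the separated molecules at ωB97M-V/def2-TZVP//B3LYP-D3(BJ)/def2-SVP in the gas phase. Then comes a 17.5 kcal/mol barrier in enthalpy above the separated molecules at ωB97M-V/def2-TZVP//B3LYP-D3(BJ)/def2-SVP in the gas phase. The first rung of free energy carries a 29.0 kcal/mol barrier in free energy (harmonic, 1 atm) above the separated molecules at ωB97M-V/def2-TZVP//B3LYP-D3(BJ)/def2-SVP in the gas phase. The treatment of the low modes then yields a 30.3 kcal/mol barrier in free energy (low modes after Grimme, 1 atm) above the separated molecules at ωB97M-V/def2-TZVP//B3LYP-D3(BJ)/def2-SVP in the gas phase. A standard state is the reference concentration at which each dissolved species enters a free energy. With that change of reference, the harmonic treatment gives a 27.1 kcal/mol barrier in free energy (harmonic, 1 M) above the separated molecules at ωB97M-V/def2-TZVP//B3LYP-D3(BJ)/def2-SVP in the gas phase. The low-mode treatment on the same reference gives a 28.5 kcal/mol barrier in free energy (low modes after Grimme, 1 M) above the separated molecules at ωB97M-V/def2-TZVP//B3LYP-D3(BJ)/def2-SVP in the gas phase.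

Every figure so far starts from the separated molecules. The two partners can also meet in a complex at the reactant end of the path, and the count can begin there. That starting point gives a 23.4 kcal/mol barrier in electronic energy above the complex of the two partners at ωB97M-V/def2-TZVP//B3LYP-D3(BJ)/def2-SVP in the gas phase. The same zero carries a 23.8 kcal/mol barrier in free energy (harmonic, 1 atm) above the complex of the two partners at ωB97M-V/def2-TZVP//B3LYP-D3(BJ)/def2-SVP in the gas phase. Counted from the complex of the two partners the barrier in electronic energy at B3LYP-D3(BJ)/def2-SVP in the gas phase is 9.8 kcal/mol higher than counted from the separated molecules. The depth of the complex is no sharp number here: in a double-zeta basis close partners borrow each other's basis functions, and that lowers both the complex and the transition state by a few kcal/mol against the separated molecules.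

Now to where the step leads. The path ends with a reaction energy of -48.7 kcal/mol in electronic energy between the minima at the two ends of the path at ωB97M-V/def2-TZVP//B3LYP-D3(BJ)/def2-SVP in the gas phase. The same path also shows a reaction energy of -39.3 kcal/mol in electronic energy between the minima at the two ends of the path at B3LYP-D3(BJ)/def2-SVP in the gas phase. The separated products stand at a reaction energy of -40.9 kcal/mol in electronic energy between the separate, relaxed molecules of the two sides at ωB97M-V/def2-TZVP//B3LYP-D3(BJ)/def2-SVP in the gas phase. The blind forecast of -54.0 kcal/mol for the reaction energy in electronic energy between the separate, relaxed molecules of the two sides at ωB97M-V/def2-TZVP//B3LYP-D3(BJ)/def2-SVP in the gas phase proved 13.1 kcal/mol too low.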